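Start with what you can read off the drawing: `N#CC[N:2]=[N+:7]=[N-:4].CC(=O)c1ccc(C[C:9]#[CH:1])cc1>>CC(=O)c1ccc(C[c:9]2[n:4][n:7][n:2](CC#N)[cH:1]2)cc1`. On the azide, N2 carries a methylene group, and that methylene bears a cyano group. N7 stands in the middle of the azide and N4 at its open end. On the alkyne, C1 is the terminal carbon and carries a hydrogen. C9 carries another methylene group, which joins a benzene ring with an acetyl group para to it.

As drawn, from left to right, this step is a 1,3-dipolar cycloaddition of an azide to an alkyne. Which bonds must change? N2-C1 forms and N4-C9 forms. The new ring in the product has five atoms.

How high should the climb be? The forecaster reasoned that the azide must bend and the alkyne must distort toward the shape of the ring. It thought neither partner strongly activated. The forecaster expected the cyano group to pull electron density from the azide and help the interaction with the alkyne a little. The acetyl group was thought to be too remote to matter. From all this one would expect an intrinsically slow step.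

And where should the path end? The forecaster reasoned that two strong new sigma bonds and a stabilised ring should outweigh the lost alkyne pi bond and the high-energy azide. It expected a strongly negative reaction energy.

Unless something else is named, an energy here is an electronic energy at ωB97M-V/def2-TZVP on geometries from B3LYP-D3(BJ)/def2-SVP in the gas phase and a barrier is counted from the complex of the two partners. What does the calculation say about the climb? It finds a 24.6 kcal/mol barrier at ωB97M-V/def2-TZVP//B3LYP-D3(BJ)/def2-SVP in the gas phase, in electronic energy, above the complex of the two partners. On that height, the blind forecast of 26.0 kcal/mol for the barrier in electronic energy above the complex of the two partners at ωB97M-V/def2-TZVP//B3LYP-D3(BJ)/def2-SVP in the gas phase came out 1.4 kcal/mol too high, which counts as a hit.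

What happens if you change the level? One set of structures, the saddle point and the minima on both sides as optimised at B3LYP-D3(BJ)/def2-SVP, gives a barrier in electronic energy above the complex of the two partners in the gas phase of 20.5 kcal/mol at B3LYP-D3(BJ)/def2-SVP, 26.9 kcal/mol at M06-2X/def2-TZVP, 20.2 kcal/mol at PBE0-D3(BJ)/def2-SVP, 24.7 kcal/mol at ωB97X-D/6-311+G(d,p) and 24.6 kcal/mol at ωB97M-V/def2-TZVP. Take the geometry's own level as your reference. For the first comparison, going from B3LYP-D3(BJ)/def2-SVP to M06-2X/def2-TZVP//B3LYP-D3(BJ)/def2-SVP, in electronic energy in the gas phase, raises the barrier, counted from the complex of the two partners, by 6.4 kcal/mol. Next, going from B3LYP-D3(BJ)/def2-SVP to ωB97X-D/6-311+G(d,p)//B3LYP-D3(BJ)/def2-SVP, in electronic energy in the gas phase, raises the barrier, counted from the complex of the two partners, by 4.2 kcal/mol. Finally, going from B3LYP-D3(BJ)/def2-SVP to PBE0-D3(BJ)/def2-SVP//B3LYP-D3(BJ)/def2-SVP, in electronic energy in the gas phase, moves the barrier, counted from the complex of the two partners, by 0.3 kcal/mol: the two values count as about the same.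

Where does the step lead? The path ends with a reaction energy of -69.1 kcal/mol at ωB97M-V/def2-TZVP//B3LYP-D3(BJ)/def2-SVP in the gas phase, in electronic energy, between the minima at the two ends of the path. The blind forecast of -62.0 kcal/mol for the reaction energy in electronic energy between the minima at the two ends of the path at ωB97M-V/def2-TZVP//B3LYP-D3(BJ)/def2-SVP in the gas phase came out 7.1 kcal/mol too high. The calculation also shows a reaction energy of -68.1 kcal/mol at B3LYP-D3(BJ)/def2-SVP in the gas phase, in electronic energy, between the minima at the two ends of the path.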